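Only hydrogens sit on the three atoms of the first partner, while a tert-butoxy group and a methyl group sit on the second, as drawn in `[CH2:8]=[NH+:5][CH2-:2].CC(C)(C)O/[CH:4]=[CH:9]/C>>CC(C)(C)O[C@H:4]1[CH2:2][NH:5][CH2:8][C@@H:9]1C`. The oxygen of the tert-butoxy group is bonded to C4, and the methyl group is bonded to C9. N5 stands between C2 and C8 and carries one hydrogen. C2-C4 forms, C8-C9 forms, C8-N5 drops to a single bond, and C9-C4 drops to a single bond. The product is a five-membered ring of C2, N5, C8, C9 and C4.

The step drawn here, read from left to right, is a 1,3-dipolar cycloaddition of an azomethine ylide to an alkene.

From these structures one would expect a very reactive ylide, with only hydrogens on its carbons. The forecaster reasoned that the tert-butoxy group would weaken the main charge-transfer interaction. It expected that group and the methyl group to add some cost as C2 approaches C4. The forecaster argued that a plain alkene would react almost without a barrier, and that these two groups would raise one. The forecaster expected the reaction to run downhill, as two pi bonds become two sigma bonds in a five-membered ring. It expected the neighbouring tert-butoxy and methyl groups and the lost oxygen conjugation to temper that gain.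

For the values that follow, unless the sentence names something else, read every energy as electronic energy at ωB97M-V/def2-TZVP on geometries from B3LYP-D3(BJ)/def2-SVP in the gas phase and every barrier as measured from the separated molecules. The calculation finds a 2.3 kcal/mol barrier at ωB97M-V/def2-TZVP//B3LYP-D3(BJ)/def2-SVP in the gas phase, in electronic energy, above the separated molecules. The blind forecast of 8.0 kcal/mol for the barrier in electronic energy above the separated molecules at ωB97M-V/def2-TZVP//B3LYP-D3(BJ)/def2-SVP in the gas phase lies 5.7 kcal/mol over the calculated value.

That figure is bare electronic energy, and the other kinds of energy come in turn. Zero-point energy is the vibrational energy that a molecule retains in its lowest vibrational state. With this term included, the step has a 4.2 kcal/mol barrier at ωB97M-V/def2-TZVP//B3LYP-D3(BJ)/def2-SVP in the gas phase, in electronic energy with zero-point energy, above the separated molecules. Enthalpy comes next, with a 3.3 kcal/mol barrier at ωB97M-V/def2-TZVP//B3LYP-D3(BJ)/def2-SVP in the gas phase, in enthalpy, above the separated molecules. The harmonic treatment of free energy then gives a 16.2 kcal/mol barrier at ωB97M-V/def2-TZVP//B3LYP-D3(BJ)/def2-SVP in the gas phase, in free energy (harmonic, 1 atm), above the separated molecules. The low modes are the next term to revisit, and the treatment after Grimme yields a 16.6 kcal/mol barrier at ωB97M-V/def2-TZVP//B3LYP-D3(BJ)/def2-SVP in the gas phase, in free energy (low modes after Grimme, 1 atm), above the separated molecules. The standard state remains as a last choice. The harmonic treatment then comes to a 14.3 kcal/mol barrier at ωB97M-V/def2-TZVP//B3LYP-D3(BJ)/def2-SVP in the gas phase, in free energy (harmonic, 1 M), above the separated molecules. Low modes after Grimme lead to a 14.7 kcal/mol barrier at ωB97M-V/def2-TZVP//B3LYP-D3(BJ)/def2-SVP in the gas phase, in free energy (low modes after Grimme, 1 M), above the separated molecules.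

Where the step leads is the remaining question. The path closes with a reaction energy of -65.7 kcal/mol at ωB97M-V/def2-TZVP//B3LYP-D3(BJ)/def2-SVP in the gas phase, in electronic energy, between the minima at the two ends of the path. Beside it stands a reaction energy of -56.8 kcal/mol at B3LYP-D3(BJ)/def2-SVP in the gas phase, in electronic energy, between the minima at the two ends of the path. The third value is a reaction energy of -71.3 kcal/mol at ωB97M-V/def2-TZVP//B3LYP-D3(BJ)/def2-SVP in the gas phase, in electronic energy, between the separate, relaxed molecules of the two sides. The blind forecast of -58.0 kcal/mol for the reaction energy in electronic energy between the separate, relaxed molecules of the two sides at ωB97M-V/def2-TZVP//B3LYP-D3(BJ)/def2-SVP in the gas phase lies 13.3 kcal/mol over the calculated value.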